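The bromo member: `Br/[CH:9]=[CH:3]/[CH2:1][N:2]=[N+:4]=[N-:7]>>Br[C@@H:9]([N:7]=[N+:4]=[N-:2])[CH:3]=[CH2:1]`
The 3-nitrophenyl member: `O=[N+]([O-])c1cccc(/[CH:9]=[CH:3]/[CH2:1][N:2]=[N+:4]=[N-:7])c1>>O=[N+]([O-])c1cccc([C@H:9]([N:7]=[N+:4]=[N-:2])[CH:3]=[CH2:1])c1`

As drawn, from left to right, either reaction is a [3,3]-sigmatropic shift of an allylic azide (Winstein rearrangement).

Same in both, for my own reference: a chain of three carbons, C1, C3 and C9, with an azide on C1. C1 is a methylene carbon, and C3 and C9 share the double bond, drawn trans. The azide is a chain of three nitrogens: N2 on C1, N4 in the middle, N7 at the free end. Bond changes, also the same in both: N7-C9 forms and N2-C1 breaks. C3-C9 drops to a single bond, and C1-C3 rises to a double bond. The nitrogen chain ends up attached through N7, with N2 as the new free end and N4 still in the middle.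

The one thing changed is the group on C9, and C9 is itself a reacting atom, the carbon that takes on the new bond to nitrogen. In the bromo member that group is a single bromine atom, bonded straight to C9. In the 3-nitrophenyl member it is a benzene ring joined to C9 through one ring carbon, with the nitro group meta to that carbon, further off from the reacting atoms.

Products: C1 is now a methylene end double-bonded to C3, and C3 is bonded to C9. C9 carries one hydrogen, the azide and the group, and is a stereocentre, drawn as one configuration in each product.

The level B3LYP-D3(BJ)/def2-SVP and the gas phase apply to every barrier here; no structure is optimised anew for the other kind of energy: geometries and harmonic frequencies are those of B3LYP-D3(BJ)/def2-SVP; both members' barriers are counted from the reactant at its lowest located minimum; no lower barrier is named where the two lie within 1.0 kcal/mol; 298.15 K and 1 atm, ideal gas, are the conditions of the free energies.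

For the bromo member the barrier in electronic energy is 27.6 kcal/mol, for the 3-nitrophenyl member it is 25.8 kcal/mol; between the two lies a gap of 1.8 kcal/mol, the 3-nitrophenyl member being the lower.

The bromo member's barrier stands at 27.6 kcal/mol and the 3-nitrophenyl member's at 25.6 kcal/mol in free energy: the two lie 2.0 kcal/mol apart, and the 3-nitrophenyl member has the lower barrier.

Going from electronic energy to free energy, the barrier of the bromo member moves by 0.0 kcal/mol, that of the 3-nitrophenyl member by -0.2 kcal/mol: the gap (the 3-nitrophenyl member's barrier less the bromo member's) goes from -1.8 kcal/mol to -2.0 kcal/mol and so moves by 0.2 kcal/mol.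

Over 107 counted pairs, made of 83 reactions of this class, a barrier's move has a median size of 0.1 kcal/mol, a gap's move one of 0.3 kcal/mol, and eight of ten gaps move by no more than 0.6 kcal/mol; of the 93 pairs whose gap is called in electronic energy, the order in free energy is the same in 88, the reverse in none and too close to call in 5; this pair is one of those counted.

With a further pair of the class in view, what the gap is in electronic energy serves as the estimate in free energy, and eight of ten stay within 0.6 kcal/mol of that; a barrier by itself moves by 0.1 kcal/mol in the median, no further than a gap (0.3 kcal/mol); none of these numbers says how accurate the harmonic treatment is.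

The gap of this pair moves by 0.2 kcal/mol, which lies within the 0.6 kcal/mol that covers eight cases of ten; the order of the two holds, with the 3-nitrophenyl member the lower in electronic energy as in free energy.

How often such an estimate holds was counted on some computed cases of the class; for further cases it may hold less often.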